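`C[SiH:8](C)[CH2:3]/[CH:2]=[CH:5]/c1cccc([N+](=O)[O-])c1>>C[SiH:8](C)[C@H:5](c1cccc([N+](=O)[O-])c1)[CH:2]=[CH2:3]`

`CO/[CH:5]=[CH:2]/[CH2:3][SiH:8](C)C>>CO[C@@H:5]([CH:2]=[CH2:3])[SiH:8](C)C`

The pair shown is made of two reactions of a single class: from left to right as drawn, a 1,3-silyl shift of an allylsilane each time.

One thing differs between the two structures: the group on C5, a 3-nitrophenyl group in the 3-nitrophenyl member and a methoxy group in the methoxy member. On the left-hand side of each reaction stands one molecule, with a dimethylsilyl group, its silicon labelled Si8, on the methylene carbon C3. C3 is bonded to C2, and a double bond joins C2 to C5, which carries the group that differs and one hydrogen. On the right-hand side stands one molecule as well: C5 bears Si8, the group that differs, one hydrogen and C2, and it is a stereocentre as drawn, while C3 is now a terminal methylene end. In both members, Si8-C5 forms and Si8-C3 breaks; C3-C2 rises to a double bond, and C2-C5 drops to a single bond. On both sides the group that differs sits directly on C5, an atom whose bonds change. In the 3-nitrophenyl member, a ring carbon is bonded to C5, and the nitro group stands two ring bonds from that carbon. In the methoxy member, the oxygen is bonded to C5, and the methyl group stands on that oxygen.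

The reaction energies compared are electronic ones, from the single level B3LYP-D3(BJ)/def2-SVP; lower means more negative or less positive, and a lower member is named only where the two differ by more than 1.0 kcal/mol; structures are not part of the comparison: reactants and products are the gas-phase ones in both media; right-hand side less left-hand side, taken between the reactant and the product, each at its lowest located minimum: that is either member's reaction energy.

For the reaction energy in the gas phase the calculation returns 5.5 kcal/mol for the 3-nitrophenyl member and 8.2 kcal/mol for the methoxy member; the two differ by 2.7 kcal/mol, with the 3-nitrophenyl member the lower.

In a conductor-like polarizable continuum model of toluene the 3-nitrophenyl member shows a reaction energy of 5.5 kcal/mol, the methoxy member one of 8.4 kcal/mol; the two differ by 2.9 kcal/mol, with the 3-nitrophenyl member the lower.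

Run the methoxy member's reaction forwards and the 3-nitrophenyl member's backwards, on paper: the energy of that exchange is the methoxy member's reaction energy less the 3-nitrophenyl member's.

As the medium changes, the 3-nitrophenyl member's reaction energy shifts by 0.0 kcal/mol, the methoxy member's by +0.2 kcal/mol; with its sign, the difference is +2.7 kcal/mol before and +2.9 kcal/mol after the change, 0.2 kcal/mol apart.

From 183 reactions of this class 241 pairs were formed and counted: one reaction energy shifts by 0.1 kcal/mol and a pair's difference by 0.1 kcal/mol (median sizes); in eight pairs out of ten the difference changes by 0.3 kcal/mol at most; of 133 pairs with a lower member in the gas phase, that member is still the lower in the conductor-like model of toluene in 127, the other one in none, and the call is too close in 6; that count includes this pair.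

Looking ahead to the next pair of this class, the difference in the conductor-like model of toluene can be put equal to the one in the gas phase, a rule that is off by 0.3 kcal/mol or less eight times out of ten; in 127 of the 133 ranked pairs the lower member stays the same; single reaction energies are shifted no more than differences in this class: 0.1 kcal/mol against 0.1 kcal/mol in the median; the 0.3 kcal/mol reflects how the differences scatter, not how accurate the continuum model is.

In this pair the difference changes by 0.2 kcal/mol, within the rule's 0.3 kcal/mol; the ranking is the same both times: the 3-nitrophenyl member lies lower in the gas phase and in the conductor-like model of toluene.

How often such an estimate holds was counted on some computed cases of the class; for further cases it may hold less often.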